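`COC(=O)C[N+:1]([B-:8](F)(F)[CH2:7][CH:3]=[CH2:2])=[CH2:6]>>COC(=O)C[N:1]([B:8](F)F)[CH2:6][CH2:2][CH:3]=[CH2:7]`

`N#CC[N+:1]([B-:8](F)(F)[CH2:7][CH:3]=[CH2:2])=[CH2:6]>>N#CC[N:1]([B:8](F)F)[CH2:6][CH2:2][CH:3]=[CH2:7]`

Taken from left to right as drawn, each of the two reactions is a transfer of the allyl group from boron to the imine carbon within the adduct of an allylborane with an imine, over a ring of six, giving an aminoborane.

One group separates the two structures: the substituent on N1, a (methoxycarbonyl)methyl group in the (methoxycarbonyl)methyl member and a cyanomethyl group in the cyanomethyl member. On the left-hand side of both, N1 carries a positive formal charge, is double-bonded to C6 and is bonded to B8, which carries a negative formal charge and two fluorines. B8 also holds the allyl group through C7, and that group has its double bond between C2 and C3. On the right-hand side stands the neutral aminoborane: B8 on N1 now has just its two fluorines, and N1 also bears an alkenyl chain that runs C6, C2, C3, C7. The right-hand side has a C2-C6 bond that the left-hand side lacks, and the C7-B8 bond is gone. C3-C7 rises to a double bond; C2-C3 and N1-C6 each drop to a single bond. On each side the changed group is bonded directly to N1, an atom whose bonds change, and its ester or cyano end lies one carbon further off.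

What is compared throughout is the electronic reaction energy at B3LYP-D3(BJ)/def2-SVP; reaction energies are ranked with their signs, the more negative being the lower, and not ranked at 1.0 kcal/mol or less apart; for both members the reaction energy is taken between the reactant and the product, each at its lowest located minimum, right-hand side less left-hand side; the same structures, those optimised in the gas phase, are used in both media.

The (methoxycarbonyl)methyl member has a reaction energy of -26.1 kcal/mol in the gas phase, the cyanomethyl member one of -28.2 kcal/mol: a difference of 2.1 kcal/mol, and the cyanomethyl member lies lower.

In a conductor-like polarizable continuum model of toluene the reaction energy of the (methoxycarbonyl)methyl member is -24.5 kcal/mol and that of the cyanomethyl member -25.6 kcal/mol: a difference of 1.1 kcal/mol, and the cyanomethyl member lies lower.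

The cyanomethyl member's reaction energy less the (methoxycarbonyl)methyl member's equals the energy of an exchange on paper, in which the cyanomethyl member's reaction runs forwards and the (methoxycarbonyl)methyl member's backwards.

As the medium changes, the (methoxycarbonyl)methyl member's reaction energy shifts by +1.6 kcal/mol, the cyanomethyl member's by +2.6 kcal/mol; that takes the difference from -2.1 kcal/mol to -1.1 kcal/mol: a change of 1.0 kcal/mol.

For this class the count runs over 182 pairs, which draw on 134 reactions: signs aside, the median is 3.0 kcal/mol for a reaction energy's shift and 0.3 kcal/mol for a difference's change, and 0.6 kcal/mol bounds the change in eight pairs out of ten; 102 pairs can be ranked in the gas phase, and in the conductor-like model of toluene the ranking is unchanged in 95, reversed in none and lost, as too close, in 7; the pairs counted for the class include this pair.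

If a pair is a new one of this class, take the difference as it stands in the gas phase and use that value in the conductor-like model of toluene: eight pairs out of ten stay within 0.6 kcal/mol; of the 102 ranked pairs the ranking survives in 95; a difference changes by 0.3 kcal/mol in the median, a reaction energy on its own shifts by 3.0 kcal/mol: at least twice as much; what is measured is the change of medium, not the error of the continuum model.

In this pair the difference changes by 1.0 kcal/mol, outside the rule's 0.6 kcal/mol; in the gas phase as in the conductor-like model of toluene, the lower reaction energy belongs to the cyanomethyl member.

How often such an estimate holds was counted on some computed cases of the class; for further cases it may hold less often.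

With the geometries unchanged, a better level, ωB97M-V/def2-TZVP, gives gas-phase reaction energies of -27.6 kcal/mol for the (methoxycarbonyl)methyl member and -27.6 kcal/mol for the cyanomethyl member. By those values the two reaction energies are too close to rank. In toluene, by the same solvent shifts as above, they become -26.0 kcal/mol for the (methoxycarbonyl)methyl member and -25.0 kcal/mol for the cyanomethyl member, so there the two reaction energies are too close to rank.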